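A: The step `C[N+:2](C)([C@@H:6](C1CCC1)[CH:7]=[CH2:5])[O-:1]>>C[N:2](C)[O:1][CH2:5]/[CH:7]=[CH:6]\C1CCC1` starts from two bond changes: C5-O1 forms and C6-N2 breaks.

B: What else has to change in the carbon chain?

A: As drawn, C5-C7 drops to a single bond and C7-C6 rises to a double bond.

B: How are the reacting atoms connected?

A: The chain runs O1, N2, C6, C7, C5, so its two ends meet in the new bond.

A: The step drawn here, read from left to right, is a [2,3]-Meisenheimer rearrangement of an allylic amine oxide.

B: Which groups sit on those atoms?

A: N2 carries two methyl groups and a formal positive charge, while O1 carries a formal negative charge. C6 bears a cyclobutyl group, and C5 is a methylene end. In the product, N2 remains joined to O1, and neither atom carries a formal charge.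

B: Does O1 reach C5 while N2 is still attached to C6? How long are those two bonds at the saddle point?

A: The optimised structure has 2.24 Å for C5-O1 and 2.23 Å for C6-N2 at the transition state. By bond order is meant the Wiberg bond order in the IAO basis, by charge the IAO charge, at B3LYP-D3(BJ)/def2-SVP.

B: Then how far has each bond come, and do they change in one stage or in two?

A: C5-O1 has made 28% of its change in bond order at the transition state, and C6-N2 has made 63% of its change in bond order. Along the path C5-O1 lags behind C6-N2. Along the path the bonds change in one stage.

B: Where does that place the saddle point between reactant and product?

A: On average the two forming and breaking bonds stand at 45% of their change in bond order at the transition state, and the saddle point is central.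

B: What do the computed charges on O1 and N2 do on the way there?

A: The calculation has O1 with a charge of -0.70 e at the reactant end of the path, then O1 with a charge of -0.47 e at the transition state. For the nitrogen it has N2 with a charge of 0.28 e at the reactant end of the path, then N2 with a charge of 0.15 e at the transition state.

B: How high is the barrier, and how much does the functional matter?

A: What follows is enthalpy at ωB97M-V/def2-TZVP on geometries from B3LYP-D3(BJ)/def2-SVP in the gas phase, with each barrier counted from the minimum at the reactant end of the path, wherever nothing else is named. Level after level on the same structures (the saddle point and the minima on both sides, from B3LYP-D3(BJ)/def2-SVP), the barrier in enthalpy above the minimum at the reactant end of the path in the gas phase reads 10.4 kcal/mol at B3LYP-D3(BJ)/def2-SVP, 11.5 kcal/mol at B3LYP-D3(BJ)/def2-TZVP, 21.9 kcal/mol at M06-2X/6-311+G(d,p), 18.9 kcal/mol at ωB97X-D/6-311+G(d,p) and 21.0 kcal/mol at ωB97M-V/def2-TZVP.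

B: Where does the step end?

A: The path closes with a -14.8 kcal/mol reaction energy at ωB97M-V/def2-TZVP//B3LYP-D3(BJ)/def2-SVP in the gas phase, in enthalpy, between the minima at the two ends of the path.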